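On first sight of the structures the forecaster thought of the methoxy group. The step as drawn is `CO[C:5](=[CH2:3])[O:7][CH2:8][C:9]#[C:4]c1cccc(C(F)(F)F)c1>>CO[C:5]([CH2:3][C:4](c1cccc(C(F)(F)F)c1)=[C:9]=[CH2:8])=[O:7]`. As drawn, from left to right, this step is a propargyl Claisen-type [3,3]-sigmatropic rearrangement to an allene.

What can anyone read off the drawing? C5 carries the methoxy group, is double-bonded to C3 and is joined through O7 to C8. C8 is joined to C9, and C9 is triple-bonded to C4, which carries an aryl ring with the trifluoromethyl group. On the product side, C3 is joined to C4, C5 carries the carbonyl oxygen O7 and the methoxy group, and C4, C9 and C8 make up the allene. So C3-C4 forms and O7-C8 breaks. Along the way C5-O7 rises to a double bond, C3-C5 drops to a single bond, C9-C4 drops to a double bond and C8-C9 rises to a double bond.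

What could be inferred from this alone? The forecaster reasoned that the methoxy group on C5 would donate into the double bond to C3. It reasoned that the oxygen end would become carbonyl-like at an early stage. The forecaster expected this to lower the barrier. Building the cumulated allene from the alkyne should cost something in return. The barrier was expected to come from a balance of that lowering against that cost. The forecaster reasoned that the carbon-oxygen bond to C8 would loosen before the new carbon-carbon bond had formed much. It expected O7-C8 to be stretched and C3-C4 to be still long at the transition state. The forecaster concluded that the transition state would lie early, since the forming bond should be distant from its final length and the allene only partly developed.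

Now the tests, one at a time. Is there one saddle point between the two ends, and is it the right one? The transition state carries a single imaginary frequency of 471i cm-1, and the path has a single stage. Does that mode move the two bonds that the drawing singles out? Of the stretching of the two forming and breaking bonds in the imaginary mode, C3-C4 makes up 52%, and of the stretching of the two forming and breaking bonds in the imaginary mode, O7-C8 makes up 48%.

How high is the climb to that point? The terms have to be fixed before any energy can mean anything: unless something else is named, barriers are counted from the minimum at the reactant end of the path and given in electronic energy, in the gas phase, at ωB97M-V/def2-TZVP//B3LYP-D3(BJ)/def2-SVP. The calculation arrives at a barrier that comes to 23.2 kcal/mol in electronic energy above the minimum at the reactant end of the path at ωB97M-V/def2-TZVP//B3LYP-D3(BJ)/def2-SVP in the gas phase. The blind forecast of 24.0 kcal/mol for the barrier in electronic energy above the minimum at the reactant end of the path at ωB97M-V/def2-TZVP//B3LYP-D3(BJ)/def2-SVP in the gas phase lies 0.8 kcal/mol over the calculated value and counts as a hit.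

And how do the two ends of the path stand to each other? Next comes a reaction energy that comes to -41.2 kcal/mol in electronic energy between the minima at the two ends of the path at ωB97M-V/def2-TZVP//B3LYP-D3(BJ)/def2-SVP in the gas phase.

Then the geometry, beginning with the bond that breaks. Its starting value is needed as a reference, and the reactant has an O7-C8 distance of 1.43 Å at the reactant end of the path. The optimised transition state has an O7-C8 distance of 1.68 Å at the transition state. The forecast of 1.95 Å for O7-C8 is 0.27 Å longer than the calculated value.

The bond that forms needs the same two ends of a scale. The product has a C3-C4 distance of 1.52 Å at the product end of the path, and the transition state has a C3-C4 distance of 2.25 Å at the transition state. The forecast of 2.30 Å for C3-C4 is 0.05 Å longer than the calculated value and counts as a hit.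

A distance is one measure, and a sceptic wants a second. What do the electrons do? The measures have to be named for that: the charges are IAO charges and the bond orders are of Wiberg's kind, in the IAO basis, at B3LYP-D3(BJ)/def2-SVP. The two bonds that form and break stand at a C3-C4 bond order of 0.31 at the transition state and an O7-C8 bond order of 0.61. The remaining bonds of the chain come in with a C5-O7 bond order of 1.26, a C8-C9 bond order of 1.29 and a C3-C5 bond order of 1.46. The drawn triple bond stands at a C9-C4 bond order of 2.35.

Does charge pile up at the ends of the breaking bond? The reactant end has O7 with a charge of -0.36 e at the reactant end of the path and C8 with a charge of -0.05 e, and the transition state has O7 with a charge of -0.40 e at the transition state and C8 with a charge of -0.09 e. And at the ends of the forming bond? The reactant end has C3 with a charge of -0.38 e at the reactant end of the path and C4 with a charge of -0.04 e, and the transition state has C3 with a charge of -0.37 e at the transition state and C4 with a charge of -0.01 e.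

One question remains: where on the way between the two ends does the transition state stand? C3-C4 has covered 32% of the way to its product bond order, and O7-C8 has covered 33% of the way to its product bond order. O7-C8 and C3-C4 are about equally far along at the transition state, with a synchronicity of 0.97 at the transition state. The two are thus more nearly in step than in the forecast, which had O7-C8 loosening first. On average the two forming and breaking bonds stand at 33% of their change in bond order at the transition state. As to the look of this structure, the blind forecast that the transition state would be early holds: this is an early transition state.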